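On seeing the structures, the forecaster thought of a ring being pulled apart into two fragments while a smaller ring is stitched shut. The starting material is `O=[C:4]1[CH2:7][C:9](=O)N[NH:8]1`, a five-membered ring with two carbonyl carbons, C4 and C9, joined through the methylene carbon C7 on one side and through two adjacent nitrogens on the other. N8 is the nitrogen attached to C4. In the labelled drawing, `O=[C:4]1[NH:8]N[C:9](=O)[CH2:7]1>>O=[C:4]=[CH2:7].O=[C:9]1N[NH:8]1`, the bond C7-C9 breaks and the bond N8-C4 breaks. That sets free C4 and C7 with the oxygen on C4 as `C=C=O`. The bond N8-C9 forms, and this closes a three-membered ring of C9 and the two nitrogens, `O=C1NN1`.

The forecaster reasoned that every group involved points to a very costly process. It reasoned that N8-C4 is an amide-type bond, stabilised by the nitrogen lone pair leaning into the carbonyl, and that this bond would have to be cut completely. The carbon-carbon bond next to the carbonyl was thought to get help only from the cumulene developing at C4 and C7, and the forecaster judged that fragment to be a reactive, high-energy species in its own right. The small ring around C9 was expected to be a costly thing to make as well. The forecaster assumed that nothing catalyses or assists the step. From all this it expected a barrier well beyond ordinary pericyclic values.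

The forecaster argued that a step costing so much energy overall should have a transition state that looks like the products. It therefore expected a late transition state. In the forecaster's view, N8-C4 would be well stretched there, and N8-C9 should already be approaching a bonding distance.

Now to the computed saddle point, where the reacting atoms C4, C7, C9 and N8 make up a ring of four atoms. The bond that closes the small ring comes first in this reading. The optimised structure has N8-C9 measuring 1.59 Å at the transition state, against N8-C9 measuring 1.39 Å at the product end of the path. The blind forecast of 1.85 Å for N8-C9 at the transition state came out 0.26 Å too long.

The amide-type bond is the next to look at. It starts with N8-C4 measuring 1.39 Å at the reactant end of the path, and the saddle point shows N8-C4 measuring 1.56 Å at the transition state. On this distance, the forecast of 2.05 Å for N8-C4 came out 0.49 Å too long.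

The carbon-carbon bond completes the set of three. The calculation finds C7-C9 measuring 1.52 Å at the reactant end of the path and C7-C9 measuring 2.47 Å at the transition state.

How far has each bond come by then? A word on the measure is needed here: the bond orders are of Wiberg's kind, in the IAO basis and the charges are IAO charges, at B3LYP-D3(BJ)/def2-SVP. By that measure, C7-C9 stands at 77% of its change in bond order at the transition state, and N8-C9 stands at 59% of its change in bond order. For the third bond, N8-C4 stands at 35% of its change in bond order. As a comparison of the two breaking bonds, the bond order of N8-C4 at the transition state, 0.74, is larger than that of C7-C9, 0.22. The bond within the departing fragment has a bond order of 1.37 for C7-C4 at the transition state. Over the whole set, the three forming and breaking bonds have made 57% of their change in bond order on average. That brings up the position of the saddle point on the path: the blind forecast that the transition state would be late does not hold: the transition state is central.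

The motion across the top is described by a single imaginary frequency of 471i cm-1. Within that mode, C7-C9 makes up 50% of the stretching of the three forming and breaking bonds in the imaginary mode, and N8-C9 makes up 40% of the stretching of the three forming and breaking bonds in the imaginary mode.

What remains is the cost in energy. As the convention for it, what follows is electronic energy at ωB97M-V/def2-TZVP on geometries from B3LYP-D3(BJ)/def2-SVP in the gas phase wherever nothing else is named, with each barrier counted from the minimum at the reactant end of the path. The two fragments lie at a reaction energy in electronic energy between the minima at the two ends of the path at ωB97M-V/def2-TZVP//B3LYP-D3(BJ)/def2-SVP in the gas phase that comes to 67.2 kcal/mol. The climb to the saddle point comes out as a barrier in electronic energy above the minimum at the reactant end of the path at ωB97M-V/def2-TZVP//B3LYP-D3(BJ)/def2-SVP in the gas phase that comes to 98.9 kcal/mol. The blind forecast of 78.0 kcal/mol for the barrier in electronic energy above the minimum at the reactant end of the path at ωB97M-V/def2-TZVP//B3LYP-D3(BJ)/def2-SVP in the gas phase came out 20.9 kcal/mol too low.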